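Two molecules go in and one comes out: `C[C:4](=[CH2:9])[C:6](F)=[CH2:7].COC(=O)[CH:5]=[O:8]>>COC(=O)[C@H:5]1[CH2:7][C:6](F)=[C:4](C)[CH2:9][O:8]1`. The step drawn here, read from left to right, is a hetero-Diels-Alder reaction of a diene with a heterodienophile.

Start with what sits on and next to the reacting atoms. The diene is a chain of four carbons, C9, C4, C6 and C7, with a methylene end at C9 and another at C7. Its two inner carbons carry the substituents: C4 bears a methyl group and C6 bears a fluorine. The two ends have different neighbours: C9 stands next to the methyl-bearing carbon, and C7 stands next to the fluorine-bearing carbon. The heterodienophile is a small molecule with two carbonyl groups side by side. One is the aldehyde, with C5 double-bonded to O8 and a single hydrogen on C5. The other belongs to a methyl ester attached directly to C5, and none of the ester's bonds changes as drawn.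

Now the bonds. C7-C5 forms, joining the fluorine-side end of the diene to the aldehyde carbon. C9-O8 forms, joining the methyl-side end to the aldehyde oxygen. C5-O8 drops to a single bond, C4-C9 and C7-C6 each drop to a single bond, and C6-C4 rises to a double bond. At the saddle point the reacting atoms form a ring of six atoms, in the exo arrangement.

The product has a new six-membered ring containing one oxygen, O8. Its fluorine and methyl group now sit at the two ends of the ring's double bond, and C5 carries the ester group and its hydrogen, drawn with one defined configuration.

Barriers from the separated molecules, in electronic energy, in the gas phase, on geometries optimised at B3LYP-D3(BJ)/def2-SVP. Between M06-2X/def2-TZVP and ωB97M-V/def2-TZVP this step's barrier moves by 0.0 kcal/mol: from 18.6 kcal/mol to 18.6 kcal/mol. Of its class 638 steps are computed alike: for them that move has a median of -0.2 kcal/mol, and eight of ten lie between -1.2 kcal/mol and +0.8 kcal/mol: this step lies inside that span. Between M06-2X/def2-TZVP and ωB97M-V/def2-TZVP the class's median move is small, -0.2 kcal/mol: on a next step of this class computed alike it is the allowance that counts: 1.0 kcal/mol around the barrier at M06-2X/def2-TZVP with the median added, as in eight of ten or more of these steps. Held against this step: the sum, 18.4 kcal/mol, lies 0.2 kcal/mol from the barrier at ωB97M-V/def2-TZVP, 18.6 kcal/mol: inside the allowance.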